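Bonds to make and break, read off by their labels: `CC(C)(c1ccncc1)[C:9]#[CH:5].C[S:1][OH:4]>>CC(C)(c1ccncc1)[C:9](=[CH2:5])[S@@:1](C)=[O:4]`. As drawn, from left to right, this step is a syn addition of a sulfenic acid to an alkyne over five centres, giving the vinyl sulfoxide. C5-H4 forms and C9-S1 forms, both new on the product side, and O4-H4 breaks: H4 passes from O4 to C5. On the left stand two molecules. The alkyne `[CH:5]#[C:9]C(C)(C)c1ccncc1` is a terminal one: C5 carries a single hydrogen, and C9 is joined to a carbon bearing two methyl groups and a pyridine ring, attached at the ring position opposite the ring nitrogen. The other molecule, `C[S:1][OH:4]`, is the sulfenic acid: S1 carries a methyl group and O4, and O4 carries H4. On the right stands one molecule, the vinyl sulfoxide `[CH2:5]=[C:9]([S@@:1](C)=[O:4])C(C)(C)c1ccncc1`. C5 is now a methylene end, with the former H4 beside its original hydrogen. C9 carries S1, C5 and the carbon with the two methyl groups. C5-C9, a triple bond on the left, is a double bond on the right. S1 has three neighbours: its methyl group, C9 and O4, and the drawing gives it a defined configuration. The sulfur-oxygen bond, single in the acid, is drawn double in the sulfoxide, where O4 carries no hydrogen. The comparison is of electronic energies in the gas phase; by reaction energy is meant the difference between the separate, relaxed molecules of the two sides; one set of geometries, optimised at B3LYP-D3(BJ)/def2-SVP, serves both levels. This step's reaction energy is -16.4 kcal/mol at B3LYP/def2-SVP and -27.2 kcal/mol at B3LYP-D3(BJ)/def2-SVP; the shift is -10.8 kcal/mol. In this class, with 289 steps counted, the same change of level shifts the reaction energy by -7.2 kcal/mol in the median, by -9.7 kcal/mol to -5.6 kcal/mol in eight of ten; this step is among those counted and lies under that span. Given a further step of the class, the class's rule gives that step's reaction energy at B3LYP-D3(BJ)/def2-SVP as the one at B3LYP/def2-SVP less 7.2 kcal/mol, usually to within 2.5 kcal/mol, as far as that span reaches from the median; what the margin covers is the shift's spread among the counted steps, not the error of either level. For this step the rule yields -16.4 kcal/mol less 7.2 kcal/mol, that is -23.6 kcal/mol, where B3LYP-D3(BJ)/def2-SVP gives -27.2 kcal/mol, a gap of 3.6 kcal/mol, outside the margin.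

How often such an estimate holds was counted on some computed cases of the class; for further cases it may hold less often.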